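What does this step do to its atoms, and what barrier does it carry in two kinds of calculation?

Start from the drawing, `NC[NH:7][O:5][CH2:6]O>>NC[N@@H+:7]([O-:5])[CH2:6]O`, where a hydroxymethyl group stands on O5 and an aminomethyl group stands on N7. The steps of one class all share one pattern of changing bonds between the same elements; in this step a carbon-nitrogen bond forms and a carbon-oxygen bond breaks; the members are steps that start from one molecule, taken from two public data sets and computed anew. In the steps of one class the same bonds change and the same ones share an atom; the members have at most 10 non-hydrogen atoms.

Now take the reactant, `NC[NH:7][O:5][CH2:6]O`, atom by atom. It is one open chain of six non-hydrogen atoms: an amino nitrogen, a methylene carbon, N7, O5, C6 and a hydroxyl oxygen. N7 carries one hydrogen and no charge, and it is singly bonded to O5. O5 has two neighbours, N7 and C6, and no charge either. C6 carries two hydrogens and the hydroxyl oxygen besides its bond to O5. N7 and C6 are unbonded in the reactant, and O5 alone separates them. The step shifts the hydroxymethyl group from O5 to N7: C6-O5 breaks and C6-N7 forms. New in the product, `NC[N@@H+:7]([O-:5])[CH2:6]O`, is the C6-N7 bond. N7 now bears four different substituents, is drawn as a stereocentre and has a formal positive charge. O5 now has N7 as its single neighbour and a formal negative charge.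

Counted from the minimum at the reactant end of the path: electronic energies, gas phase, geometries from B3LYP-D3(BJ)/def2-SVP throughout. This step's barrier reads 72.2 kcal/mol at B3LYP/def2-SVP and 71.6 kcal/mol at B3LYP-D3(BJ)/def2-SVP, a move by -0.6 kcal/mol. Eight of ten of the 120 steps of its class computed alike show a move between -1.8 kcal/mol and -0.2 kcal/mol, with a median of -0.8 kcal/mol: this step lies inside that span. The class's median move, -0.8 kcal/mol, is smaller than the allowance, so it is the allowance that counts; what carries over to a next step computed alike is the barrier at B3LYP/def2-SVP plus the class's median, with an allowance of 1.0 kcal/mol, as an estimate of the barrier at B3LYP-D3(BJ)/def2-SVP: eight of ten or more of the counted steps lay inside. This step's own barriers, 72.2 kcal/mol at B3LYP/def2-SVP and 71.6 kcal/mol at B3LYP-D3(BJ)/def2-SVP, differ by 0.6 kcal/mol; with the median added the sum reads 71.4 kcal/mol and misses by 0.2 kcal/mol: within the allowance. This step is itself among the 120 steps counted.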